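The question: in the reaction `Clc1ccc([C:4]#[N+:7][S-:9])cc1.N#CC[CH:8]=[CH2:5]>>N#CC[C@H:8]1[C:4](c2ccc(Cl)cc2)=[N:7][S:9][CH2:5]1`, which bonds are made and broken, which atom ends up joined to which, and how high is the barrier of the step? Two bonds have to be made, C4-C8 and S9-C5, and two multiple bonds each give up one order, C4-N7 and C8-C5. Nothing drawn breaks outright. C4-N7 is drawn as a triple bond in the chlorinated reactant and as a double bond in the product, and C8-C5 drops to a single bond.

The chlorinated reactant is a chain of three atoms: C4 carries the chlorophenyl ring, N7 bears a formal positive charge and S9 a formal negative one. The other reactant is a terminal alkene: C5 is its methylene end, and C8 carries one hydrogen and the cyanomethyl group. The two ends of the chain, C4 and S9, are the atoms that take up the alkene: C4 binds C8, the substituted carbon, and S9 binds C5, the methylene end. N7 stands between them and keeps both of its neighbours. The product therefore holds a five-membered ring that runs C4, N7, S9, C5, C8 and back to C4. Both formal charges are gone from the drawn product, S9 now has two single bonds, and C4 is a ring carbon that still carries the chlorophenyl ring. C8 is a stereocentre in the product, with hydrogen, the cyanomethyl group, C4 and C5 around it. The cyano group and the chlorine appear unchanged on both sides.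

The reaction as written is one step, with one saddle point between the complex of the two reactants and the ring. The remaining question is how high that saddle point stands.

Each number in a solvent rests on single points at the gas-phase geometries, in electronic energy at B3LYP-D3(BJ)/def2-SVP, and is set against the gas phase; the barrier is counted from the complex of the two partners; up to 0.5 kcal/mol counts as about the same. The calculation finds a barrier of 13.2 kcal/mol in the gas phase. With the conductor-like model, acetonitrile raises the barrier by 1.0 kcal/mol; toluene raises it by 0.5 kcal/mol: the second counts as about the same as in the gas phase. With SMD, acetonitrile raises the barrier by 1.5 kcal/mol; toluene raises it by 1.1 kcal/mol. For toluene SMD leaves the barrier 0.6 kcal/mol above the conductor-like model's, the larger of the two gaps between the models. The charges are IAO charges. The labelled atoms are C4, N7, S9, C8 and C5 of the drawn structures: C4-C8 and S9-C5 form at them, C4-N7 drops to a double bond and C8-C5 drops to a single bond. Signs aside, the labelled atoms bear 0.12 e more charge at the transition state than at the reactant end of the path. Of every 100 steps computed alike whose labelled atoms bear over 0.10 e more charge, signs aside, at the transition state, acetonitrile in the conductor-like model lowers the barrier in 62, leaves it about the same in 21 and raises it in 17: this step is one of the 17 with the higher barrier; in SMD acetonitrile raises this step's barrier.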